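`C[SiH:7](C)[C:3](c1cccc([N+](=O)[O-])c1)=[O:6]`

Look at C3 in the drawing, and tell me what it carries. You find O6 on a double bond, a benzene ring with a nitro group in the meta position, and the silicon atom Si7. And Si7? It bears two methyl groups and one hydrogen, and it sits next to the carbonyl group, one bond away from C3. Here is the step as drawn: `C[SiH:7](C)[C:3](c1cccc([N+](=O)[O-])c1)=[O:6]>>C[SiH:7](C)[O:6][C:3]c1cccc([N+](=O)[O-])c1`. The step drawn here, read from left to right, is a 1,2-shift of silicon from carbon to oxygen in an acylsilane.

Which bonds do you have to watch? Si7-O6 forms and Si7-C3 breaks. C3-O6 drops to a single bond. On the right-hand side, C3 is bonded to the ring and to O6 alone, while the nitro group and the methyl groups stay as they were.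

Where does the saddle point come from? It was optimised at B3LYP-D3(BJ)/def2-SVP, along with the minima on both sides, and every other level you meet today is a single point on those geometries. That leaves you with open questions. How high is the barrier at each level? What is the reaction energy at each level? And how large is the shift from the geometry's own level to each of the others?

Unless something else is named, an energy here is an electronic energy at B3LYP-D3(BJ)/def2-SVP in the gas phase, and a barrier is counted from the reactant at its lowest located minimum. For this saddle point, the calculation gives a 37.3 kcal/mol barrier above the reactant at its lowest located minimum, in electronic energy at B3LYP-D3(BJ)/def2-SVP in the gas phase. What do the single points give? The first of them yields a 35.4 kcal/mol barrier above the reactant at its lowest located minimum, in electronic energy at B3LYP/def2-SVP//B3LYP-D3(BJ)/def2-SVP in the gas phase. Next in line comes a 35.1 kcal/mol barrier above the reactant at its lowest located minimum, in electronic energy at B3LYP-D3(BJ)/6-31G(d)//B3LYP-D3(BJ)/def2-SVP in the gas phase. The third single point yields a 33.7 kcal/mol barrier above the reactant at its lowest located minimum, in electronic energy at B3LYP-D3(BJ)/def2-TZVP//B3LYP-D3(BJ)/def2-SVP in the gas phase. Last, with a different functional, you have a 34.5 kcal/mol barrier above the reactant at its lowest located minimum, in electronic energy at M06-2X/6-311+G(d,p)//B3LYP-D3(BJ)/def2-SVP in the gas phase.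

Now the reaction energies, in the same sequence. The geometry's own level gives a 30.9 kcal/mol reaction energy between the reactant and the product, each at its lowest located minimum, in electronic energy at B3LYP-D3(BJ)/def2-SVP in the gas phase. The first single point comes out with a 28.5 kcal/mol reaction energy between the reactant and the product, each at its lowest located minimum, in electronic energy at B3LYP/def2-SVP//B3LYP-D3(BJ)/def2-SVP in the gas phase. From the second, you get a 30.4 kcal/mol reaction energy between the reactant and the product, each at its lowest located minimum, in electronic energy at B3LYP-D3(BJ)/6-31G(d)//B3LYP-D3(BJ)/def2-SVP in the gas phase. The third brings a 27.3 kcal/mol reaction energy between the reactant and the product, each at its lowest located minimum, in electronic energy at B3LYP-D3(BJ)/def2-TZVP//B3LYP-D3(BJ)/def2-SVP in the gas phase. The last one ends with a 26.3 kcal/mol reaction energy between the reactant and the product, each at its lowest located minimum, in electronic energy at M06-2X/6-311+G(d,p)//B3LYP-D3(BJ)/def2-SVP in the gas phase.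

So what is each shift in the barrier? Keep the levels in the sequence you have just heard. To begin with, going from B3LYP-D3(BJ)/def2-SVP to B3LYP/def2-SVP//B3LYP-D3(BJ)/def2-SVP, in electronic energy in the gas phase, lowers the barrier, counted from the reactant at its lowest located minimum, by 1.9 kcal/mol. Then, going from B3LYP-D3(BJ)/def2-SVP to B3LYP-D3(BJ)/6-31G(d)//B3LYP-D3(BJ)/def2-SVP, in electronic energy in the gas phase, lowers the barrier, counted from the reactant at its lowest located minimum, by 2.2 kcal/mol. Turning to the third single point, going from B3LYP-D3(BJ)/def2-SVP to B3LYP-D3(BJ)/def2-TZVP//B3LYP-D3(BJ)/def2-SVP, in electronic energy in the gas phase, lowers the barrier, counted from the reactant at its lowest located minimum, by 3.6 kcal/mol. Finally, going from B3LYP-D3(BJ)/def2-SVP to M06-2X/6-311+G(d,p)//B3LYP-D3(BJ)/def2-SVP, in electronic energy in the gas phase, lowers the barrier, counted from the reactant at its lowest located minimum, by 2.8 kcal/mol.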